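The bonds to be made and broken are read from `CO[C:3]1=[CH:7][C@@H:5](OC)[C:9]1=O>>CO[C:3](/[CH:7]=[CH:5]/OC)=[C:9]=O`: C9-C5 breaks, C9-C3 rises to a double bond, C7-C5 rises to a double bond and C3-C7 drops to a single bond, while no new bond joins two atoms that were unbonded in the reactant. As drawn, from left to right, this step is an electrocyclic ring opening of a cyclobutenone to a vinylketene. The reactant is a four-membered ring of carbon atoms, C3, C7, C5 and C9 in that sequence, drawn with a double bond between C3 and C7. C9 is the ring carbonyl carbon, doubly bonded to its oxygen and singly bonded to both C3 and C5. C3 bears a methoxy group and no hydrogen, and C7 bears one hydrogen. C5 is the saturated ring carbon; it bears a methoxy group and one hydrogen, and it is a stereocentre. The two methoxy groups therefore stand on ring atoms opposite each other, each bonded to both C7 and C9. The drawn reaction moves no hydrogen, and each methoxy group keeps its carbon. The product is an open chain in which C9 bears two double bonds, one to its oxygen and one to C3, as the ketene unit. C3 now bears that ketene bond, its methoxy group and a single bond to C7. The new alkene lies between C7 and C5, drawn with C3 and the methoxy group on C5 trans across it, and C5 is no longer a stereocentre. Electronic energies in the gas phase, barriers from the reactant at its lowest located minimum; both levels on geometries from B3LYP-D3(BJ)/def2-SVP. Between B3LYP-D3(BJ)/def2-SVP and B3LYP-D3(BJ)/def2-TZVP this step's barrier moves by -1.1 kcal/mol: from 25.3 kcal/mol to 24.2 kcal/mol. Of its class 578 steps are computed alike: for them that move has a median of -1.3 kcal/mol, and eight of ten lie between -2.1 kcal/mol and -0.7 kcal/mol: this step lies inside that span. A next step of this class computed alike: its barrier at B3LYP-D3(BJ)/def2-SVP plus the class's median, give or take 0.8 kcal/mol, is what to expect at B3LYP-D3(BJ)/def2-TZVP: it held in eight of ten or more of these steps. On this step itself 25.3 kcal/mol with the median added gives 24.0 kcal/mol, 0.2 kcal/mol from the 24.2 kcal/mol at B3LYP-D3(BJ)/def2-TZVP: within that allowance.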